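Two bonds have to be made in `CC[N+:7](=[CH2:5])[O-:9].CC/[CH:8]=[N:6]/C>>CC[N:7]1[CH2:5][C@@H:8](CC)[N:6](C)[O:9]1`: C5-C8 and O9-N6. Nothing is drawn as severed outright; C5-N7 drops to a single bond, and C8-N6 drops to a single bond. As drawn, from left to right, this step is a 1,3-dipolar cycloaddition of a nitrone to an imine. This way round is one of two ways in which these two partners could add; calculation alone does not settle which way such partners take in an experiment.

Read from the left, N7 carries the ethyl group, a formal positive charge and the methylene end C5, while O9 carries the formal negative charge. In the second partner, C8 bears an ethyl group and N6 a methyl group. With C5 joined to C8 and O9 joined to N6, the drawn product holds a five-membered ring running N7, C5, C8, N6, O9, and both formal charges are gone. C8 is now a stereocentre, and N7 and N6 keep their substituents.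

The geometries belong to B3LYP-D3(BJ)/def2-SVP: the saddle point and the minima on both sides were optimised there. At that saddle point the reacting atoms form a ring of five atoms, and the arrangement is exo. The other two levels in this discussion, M06-2X/6-31G(d) and M06-2X/6-311+G(d,p), are single points on those optimised structures. Three questions are open. How high is the barrier at the geometry's own level? How far does that number differ at each single point? And what of the energy between the two sides of the step?

For what follows, unless something else is named, barriers are counted from the separated molecules and given in electronic energy, in the gas phase, at B3LYP-D3(BJ)/def2-SVP. The shifts come ahead of the barriers. For the first single point, with B3LYP-D3(BJ)/def2-SVP as the reference, M06-2X/6-31G(d)//B3LYP-D3(BJ)/def2-SVP gives a barrier, counted from the separated molecules, that is 2.1 kcal/mol higher, in electronic energy in the gas phase. For the second, with B3LYP-D3(BJ)/def2-SVP as the reference, M06-2X/6-311+G(d,p)//B3LYP-D3(BJ)/def2-SVP gives a barrier, counted from the separated molecules, that is 5.8 kcal/mol higher, in electronic energy in the gas phase.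

The barriers themselves stand in the same sequence. The reference value is a 21.7 kcal/mol barrier above the separated molecules, in electronic energy at B3LYP-D3(BJ)/def2-SVP in the gas phase. The first single point returns a 23.8 kcal/mol barrier above the separated molecules, in electronic energy at M06-2X/6-31G(d)//B3LYP-D3(BJ)/def2-SVP in the gas phase. The second comes out at a 27.5 kcal/mol barrier above the separated molecules, in electronic energy at M06-2X/6-311+G(d,p)//B3LYP-D3(BJ)/def2-SVP in the gas phase.

The last question concerns the two sides of the step, taken in the same sequence of levels. The reference calculation has a reaction energy of 2.5 kcal/mol between the separate, relaxed molecules of the two sides, in electronic energy at B3LYP-D3(BJ)/def2-SVP in the gas phase. The first single point yields a reaction energy of -6.2 kcal/mol between the separate, relaxed molecules of the two sides, in electronic energy at M06-2X/6-31G(d)//B3LYP-D3(BJ)/def2-SVP in the gas phase. The second returns a reaction energy of -0.5 kcal/mol between the separate, relaxed molecules of the two sides, in electronic energy at M06-2X/6-311+G(d,p)//B3LYP-D3(BJ)/def2-SVP in the gas phase.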